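Question: for the rearrangement `C=[C:1](N[C:9](N)=[C:2](C)C)[NH2:3]>>C=[C:1]1N[C:9]1(N)[C:2](C)(C)[NH2:3]`, how high is the barrier, and what does the transition state look like?

The forecaster could see the two drawn structures, the list of bonds that change, and the method and medium to be used; it could see no energy, no length and no bond order. The drawn structures say this much. In the reactant `C=[C:1]([NH2:3])N[C:9](N)=[C:2](C)C` the amino nitrogen N3 sits on C1, a carbon that also carries a terminal methylene group and is linked through a nitrogen with one hydrogen to C9. C9 bears a further amino group and is double-bonded to C2, which carries two methyl groups. In the product `C=[C:1]1N[C:9]1(N)[C:2](C)(C)[NH2:3]` a three-membered ring has appeared, made of C1, the linking nitrogen and C9. C9-C1 forms and C2-N3 forms, C1-N3 breaks, and C9-C2 drops to a single bond. The atoms C1, C9, C2 and N3 make up a ring of four atoms at the transition state.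

The forecaster reasoned that the open-chain reactant is flat, delocalised and comfortable, and that the rearrangement would take all of this away. It thought that the closing of one small ring would be the only compensation. The forecaster concluded that the product should lie high above the reactant and that the barrier should be very high. It inferred that a transition state on such a climb should look like the product and should therefore be late. The ring-closing bond was expected to be well engaged there but still stretched. The forecaster pictured the transfer of the amino group as a migration over a long span, so that the new bond from nitrogen to C2 should be the more extended of the two.

Now the answer from the calculation, geometry before energy. The optimised saddle point carries a single imaginary frequency of 525i cm-1, and the path runs in one stage. The ring-closing bond comes out as C9-C1 at 1.67 Å at the transition state, against C9-C1 at 1.46 Å at the product end of the path. The blind forecast of 1.90 Å for C9-C1 at the transition state was 0.23 Å too long. For the migrating amino group the saddle point has C2-N3 at 1.75 Å, and the finished bond is C2-N3 at 1.46 Å at the product end of the path. On this length, the blind forecast of 2.00 Å for C2-N3 at the transition state was 0.25 Å too long. As for the two bonds of N3, C1-N3 at the transition state, 1.51 Å, is shorter than C2-N3, 1.75 Å.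

How far has each bond come? A convention is needed for that: bond orders are Wiberg bond orders in the IAO basis and charges are IAO charges. By this count C9-C1 has covered 59% of the way to its product bond order at the transition state, and C2-N3 has covered 65% of the way to its product bond order. For the departing bond, C1-N3 has covered 24% of the way to its product bond order. As for the sequence, along the path C2-N3 and C9-C1 change together, and along the path C1-N3 lags behind C2-N3. Over all of them, the three forming and breaking bonds have made 49% of their change in bond order on average at the transition state. That leads to the position of the saddle point on the path: the blind forecast that the transition state would be late does not hold: the saddle point is central.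

The energies remain, and they need a convention too: unless something else is named, an energy here is an electronic energy at B3LYP-D3(BJ)/def2-SVP in the gas phase, and a barrier is counted from the minimum at the reactant end of the path. The two ends of the path are separated by a reaction energy in electronic energy between the minima at the two ends of the path at B3LYP-D3(BJ)/def2-SVP in the gas phase that comes to 32.4 kcal/mol. Two single-point checks on the same structures are available. One yields a barrier in electronic energy above the minimum at the reactant end of the path at ωB97M-V/def2-TZVP//B3LYP-D3(BJ)/def2-SVP in the gas phase that comes to 85.8 kcal/mol. The other yields a barrier in electronic energy above the minimum at the reactant end of the path at M06-2X/def2-TZVP//B3LYP-D3(BJ)/def2-SVP in the gas phase that comes to 86.8 kcal/mol. The method that also supplied the geometries gives a barrier in electronic energy above the minimum at the reactant end of the path at B3LYP-D3(BJ)/def2-SVP in the gas phase that comes to 89.6 kcal/mol. The blind forecast of 62.0 kcal/mol for the barrier in electronic energy above the minimum at the reactant end of the path at B3LYP-D3(BJ)/def2-SVP in the gas phase was 27.6 kcal/mol too low.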